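Note to self, the step in question: `CC[N+:3](=[CH2:1])[O-:9].CCC[C:8](C)=[CH2:2]>>CCC[C@@:8]1(C)[O:9][N:3](CC)[CH2:1][CH2:2]1`. On the left, C1 is a methylene end joined by a double bond to N3. N3 carries an ethyl group and the formal positive charge, and O9 on N3 is the formally negative oxygen. In the other molecule, C2 is also a methylene end, double-bonded to C8, and C8 carries a methyl group and a propyl group. On the right, C1-C2 is a new bond and O9-C8 is a new bond, so two bonds form; C1-N3 drops to a single bond and C2-C8 drops to a single bond. C8, O9, N3, C1 and C2 make up a five-membered ring in the product, with the methyl and propyl groups on C8 and the ethyl group on N3. The step drawn here, read from left to right, is a 1,3-dipolar cycloaddition of a nitrone to an alkene.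

The saddle point and the minima on both sides were optimised at B3LYP-D3(BJ)/def2-SVP, and every other level here is a single point on those structures. At the saddle point the reacting atoms form a ring of five atoms, and the shape is exo, with methyl as the reference group. Open questions: how high is the barrier at each level, how far does it differ from one level to the next, and what does the reaction energy read? Here the level is B3LYP-D3(BJ)/def2-SVP in the gas phase, energies are told in electronic energy and a barrier is measured from the separated molecules, save where something else is named.

Shifts come first, one functional name at a time. Going from B3LYP-D3(BJ)/def2-SVP to B3LYP/6-31G(d)//B3LYP-D3(BJ)/def2-SVP, in electronic energy in the gas phase, raises the barrier, counted from the separated molecules, by 6.9 kcal/mol. Next in line, going from B3LYP-D3(BJ)/def2-SVP to M06-2X/def2-TZVP//B3LYP-D3(BJ)/def2-SVP, in electronic energy in the gas phase, raises the barrier, counted from the separated molecules, by 6.3 kcal/mol. Then the third single point: going from B3LYP-D3(BJ)/def2-SVP to ωB97M-V/def2-TZVP//B3LYP-D3(BJ)/def2-SVP, in electronic energy in the gas phase, raises the barrier, counted from the separated molecules, by 5.2 kcal/mol. The last two levels share a functional name and differ in basis set. For the first of them, going from B3LYP-D3(BJ)/def2-SVP to ωB97X-D/6-311+G(d,p)//B3LYP-D3(BJ)/def2-SVP, in electronic energy in the gas phase, raises the barrier, counted from the separated molecules, by 5.1 kcal/mol. For the second, going from B3LYP-D3(BJ)/def2-SVP to ωB97X-D/def2-TZVP//B3LYP-D3(BJ)/def2-SVP, in electronic energy in the gas phase, raises the barrier, counted from the separated molecules, by 6.8 kcal/mol.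

Now the barriers themselves, in the same order. Level after level on the same structures (the saddle point and the minima on both sides, from B3LYP-D3(BJ)/def2-SVP), the barrier in electronic energy above the separated molecules in the gas phase reads 8.2 kcal/mol at B3LYP-D3(BJ)/def2-SVP, 15.1 kcal/mol at B3LYP/6-31G(d), 14.5 kcal/mol at M06-2X/def2-TZVP, 13.4 kcal/mol at ωB97M-V/def2-TZVP, 13.3 kcal/mol at ωB97X-D/6-311+G(d,p) and 15.0 kcal/mol at ωB97X-D/def2-TZVP.

Last, the energy of the whole step, from the ethyl-bearing dipole and the alkene to the ring, again in the same order. The optimised structures give a reaction energy of -32.1 kcal/mol in electronic energy between the separate, relaxed molecules of the two sides at B3LYP-D3(BJ)/def2-SVP in the gas phase. The first single point gives a reaction energy of -27.0 kcal/mol in electronic energy between the separate, relaxed molecules of the two sides at B3LYP/6-31G(d)//B3LYP-D3(BJ)/def2-SVP in the gas phase. Next comes a reaction energy of -34.2 kcal/mol in electronic energy between the separate, relaxed molecules of the two sides at M06-2X/def2-TZVP//B3LYP-D3(BJ)/def2-SVP in the gas phase. The third has a reaction energy of -35.9 kcal/mol in electronic energy between the separate, relaxed molecules of the two sides at ωB97M-V/def2-TZVP//B3LYP-D3(BJ)/def2-SVP in the gas phase. The fourth has a reaction energy of -34.1 kcal/mol in electronic energy between the separate, relaxed molecules of the two sides at ωB97X-D/6-311+G(d,p)//B3LYP-D3(BJ)/def2-SVP in the gas phase. The run closes with a reaction energy of -32.7 kcal/mol in electronic energy between the separate, relaxed molecules of the two sides at ωB97X-D/def2-TZVP//B3LYP-D3(BJ)/def2-SVP in the gas phase.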